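`O=c1o[cH:5][cH:8][cH:1][cH:4]1.C1CC1[CH:9]=[CH2:6]>>O=C1O[C@@H:5]2[CH:8]=[CH:1][C@H:4]1[C@@H:9](C1CC1)[CH2:6]2`

`O=c1o[cH:5][cH:8][cH:1][cH:4]1.FC(F)(F)c1cccc([CH:9]=[CH2:6])c1>>O=C1O[C@@H:5]2[CH:8]=[CH:1][C@H:4]1[C@@H:9](c1cccc(C(F)(F)F)c1)[CH2:6]2`

Taken from left to right as drawn, the one reaction is a Diels-Alder reaction of a 2-pyrone with an alkene and so is the other.

Both members start from the same pyrone, a six-membered ring of five carbons and one oxygen that carries a carbonyl group beside the ring oxygen. Around that ring, C4 stands next to the carbonyl carbon and C5 next to the ring oxygen, with the sequence C5, C8, C1, C4 between them. The second molecule on the left-hand side of each reaction is a monosubstituted alkene, with a double bond between C9 and the methylene end C6. The right-hand side of each reaction is one molecule, a bicyclic lactone with C4 and C5 as bridgeheads. Three bridges link these two atoms: the carbonyl carbon and ring oxygen, C1 and C8, and C9 and C6. In both members, C4-C9 is a new bond and C5-C6 is a new bond. C4-C1 drops to a single bond, C8-C5 drops to a single bond, and C9-C6 drops to a single bond, while C1-C8 rises to a double bond. No pair of atoms bonded on the left-hand side ends up unbonded on the right-hand side.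

The one group that changes is the group on C9: a cyclopropyl ring in the cyclopropyl member, a 3-(trifluoromethyl)phenyl ring in the 3-(trifluoromethyl)phenyl member. On both sides of each reaction it sits directly on C9, an atom whose bonds change. Within the aryl group, the trifluoromethyl substituent stands meta to the ring carbon bonded to C9.

The same structures, those optimised in the gas phase, are used in both media; neither the kind of energy nor the level changes: each number is an electronic reaction energy at B3LYP-D3(BJ)/def2-SVP; two reaction energies within 1.0 kcal/mol of each other are too close to call; otherwise the more negative one is named as the lower; a reaction energy is, for both members, the difference between the separate, relaxed molecules of the two sides, left-hand side subtracted from right-hand side.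

In the gas phase, -25.6 kcal/mol is computed as the reaction energy of the cyclopropyl member, -23.5 kcal/mol as that of the 3-(trifluoromethyl)phenyl member: a difference of 2.1 kcal/mol, and the cyclopropyl member lies lower.

For the reaction energy in a conductor-like polarizable continuum model of acetonitrile the calculation returns -24.7 kcal/mol for the cyclopropyl member and -22.8 kcal/mol for the 3-(trifluoromethyl)phenyl member; the two differ by 1.9 kcal/mol, with the cyclopropyl member the lower.

The 3-(trifluoromethyl)phenyl member's reaction energy less the cyclopropyl member's equals the energy of an exchange on paper, in which the 3-(trifluoromethyl)phenyl member's reaction runs forwards and the cyclopropyl member's backwards.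

The cyclopropyl member's reaction energy shifts by +0.9 kcal/mol between the gas phase and the conductor-like model of acetonitrile; the 3-(trifluoromethyl)phenyl member's shifts by +0.7 kcal/mol; the difference was +2.1 kcal/mol and becomes +1.9 kcal/mol: a change of 0.2 kcal/mol.

Within the class (178 counted pairs from 125 reactions), by size, reaction energies shift by 1.0 kcal/mol in the median and differences change by 0.4 kcal/mol; eight in ten differences change by no more than 0.8 kcal/mol; a lower member is named in the gas phase in 124 pairs; in the conductor-like model of acetonitrile that member stays lower in 115, gives way in none, and the call is too close in 9; that count includes this pair.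

If the pair is a new one of this class, the difference in the conductor-like model of acetonitrile can be put equal to the one in the gas phase, a rule that is off by 0.8 kcal/mol or less eight times out of ten; in 115 of the 124 ranked pairs the lower member stays the same; single reaction energies are shifted at least twice as much, 1.0 kcal/mol against 0.4 kcal/mol in the median; whether the continuum model is right in itself, these counts do not say.

In this pair the difference changes by 0.2 kcal/mol, within the rule's 0.8 kcal/mol; and the cyclopropyl member keeps the lower reaction energy from the gas phase to the conductor-like model of acetonitrile.

How often such an estimate holds was counted on some computed cases of the class; for further cases it may hold less often.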